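`C[C:10](=[O:8])[C:1](c1cccnc1)=[C:6]=[O:2].CO[C:5]#[CH:3]>>CO[c:5]1[c:6](=[O:2])[c:1](-c2cccnc2)[c:10](C)[o:8][cH:3]1`

`CC[C:1](=[C:6]=[O:2])[C:10](C)=[O:8].CO[C:5]#[CH:3]>>CC[c:1]1[c:6](=[O:2])[c:5](OC)[cH:3][o:8][c:10]1C`

As drawn, from left to right, either reaction is a [4+2] cycloaddition of an alpha-oxoketene with an alkyne to a 4H-pyran-4-one.

Both reactions use the same alkyne, a terminal one with a methoxy group on C5 and a hydrogen on C3. In the 3-pyridyl member and in the ethyl member alike, the other partner is a ketene whose carbons are C1 and C6 and whose oxygen is O2. C1 also carries an acetyl group, with C10 as its carbonyl carbon and O8 as its carbonyl oxygen. The chain O8, C10, C1, C6 is what adds across the two alkyne carbons.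

Two bonds form: O8-C3 and C6-C5. No atom leaves either molecule. The remaining changes are a reshuffling of double bonds. O8-C10 drops to a single bond, C1-C6 drops to a single bond, C10-C1 rises to a double bond, and the triple bond C3-C5 becomes a double bond. C6 keeps O2 as its carbonyl oxygen.

One group changes, and it sits on C1. The 3-pyridyl member has a pyridine ring joined there through a ring carbon; the ethyl member has an ethyl group. C1 forms no new bond itself, but it stands next to C6, one end of the new bond C6-C5.

Each product has a six-membered ring with one oxygen in it. Going round, the ring runs O8, C3 with its hydrogen, C5 with the methoxy group, C6 as the ketone, C1 with the changed group, and C10 with its methyl group.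

All barriers here are electronic energies from one level, B3LYP-D3(BJ)/def2-SVP; each structure is the one optimised in the gas phase, with the solvent model added by a single-point calculation; which barrier is the lower is said only for gaps over 1.0 kcal/mol; a barrier means, for both members, the height above the separated molecules.

In the gas phase one finds a barrier of 19.1 kcal/mol for the 3-pyridyl member and of 20.6 kcal/mol for the ethyl member; between the two lies a gap of 1.5 kcal/mol, the 3-pyridyl member being the lower.

For the 3-pyridyl member the barrier in a conductor-like polarizable continuum model of acetonitrile is 21.3 kcal/mol, for the ethyl member it is 22.8 kcal/mol; the gap is 1.5 kcal/mol, and the lower barrier is the 3-pyridyl member's.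

Set against the gas phase, the conductor-like model of acetonitrile moves the 3-pyridyl member's barrier by +2.2 kcal/mol and the ethyl member's by +2.2 kcal/mol; the gap, the ethyl member's barrier less the 3-pyridyl member's, stays at +1.5 kcal/mol: unchanged to the tenth.

Taking the counted pairs of the class together, 301 pairs of 218 reactions, the sizes of the moves have these medians: 2.6 kcal/mol for a barrier, 0.4 kcal/mol for a gap; for eight of ten gaps the move is 0.7 kcal/mol or less; the order that is called in the gas phase, in 196 pairs, stands in the conductor-like model of acetonitrile in 170, is turned round in 2 and is too close to call in 24; the class's count takes in this pair too.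

For a further pair of this class, the gap in the conductor-like model of acetonitrile is usually found within 0.7 kcal/mol of the gap in the gas phase; a single barrier is another matter: its median move, 2.6 kcal/mol, is at least twice the gap's, 0.4 kcal/mol; these numbers leave aside how near the continuum model comes to the truth.

Worked on this pair: a move of 0.0 kcal/mol, within the allowance of 0.7 kcal/mol; the pair's order holds: the 3-pyridyl member has the lower barrier in the gas phase and in the conductor-like model of acetonitrile.

How often such an estimate holds was counted on some computed cases of the class; for further cases it may hold less often.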